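Notes on one swap in a ring closure. Start from the drawing: `Fc1ccc([C:2](=[CH2:8])[N-:1][N+:9]#[C:6]c2ccccc2)cc1>>Fc1ccc([C:2]2=[N:1][N:9]=[C:6](c3ccccc3)[CH2:8]2)cc1`. Reading along the open chain, C8 is a methylene end double-bonded to C2. C2 also carries N1, which has the formal negative charge. N1 is bonded to N9, formally positive, and N9 is triple-bonded to C6, which bears a phenyl group. The product `Fc1ccc([C:2]2=[N:1][N:9]=[C:6](c3ccccc3)[CH2:8]2)cc1` has a five-membered ring. In it, C8 is a methylene between C2 and C6.

C6-C8 is the new bond. N1-C2 rises to a double bond, C2-C8 drops to a single bond, and C6-N9 drops to a double bond.

Now the partner: `FC(F)[C:2](=[CH2:8])[N-:1][N+:9]#[C:6]c1ccccc1>>FC(F)[C:2]1=[N:1][N:9]=[C:6](c2ccccc2)[CH2:8]1`. The skeleton and the phenyl group on C6 stay put. What differs is the group on C2: 4-fluorophenyl in one member, difluoromethyl in the other. That group stands directly on a reacting atom. C2 gains no new bond and loses none, yet N1-C2 and C2-C8 both change order there. C8 is next to C2, and C6 lies at the other end of the chain, past N1 and N9.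

Open questions for myself. How high is the barrier in each member? Does the swap on C2 reach the new bond at C8? Where does each step end?

What follows is electronic energy at ωB97M-V/def2-TZVP on geometries from B3LYP-D3(BJ)/def2-SVP in the gas phase wherever nothing else is named, with each barrier counted from the reactant at its lowest located minimum. For the swap on C2, from the difluoromethyl member to the 4-fluorophenyl member the barrier in electronic energy above the reactant at its lowest located minimum at ωB97M-V/def2-TZVP//B3LYP-D3(BJ)/def2-SVP in the gas phase goes down by 1.3 kcal/mol, from 13.9 kcal/mol to 12.6 kcal/mol.

On to the saddle points. Bond orders are Wiberg bond orders in the IAO basis, at B3LYP-D3(BJ)/def2-SVP. Placed along the path, the transition state is early in both members.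

The bond to ask about is the new one. How close are C6 and C8 at each saddle point, and how much of its change in bond order has that bond made? In the calculation, the two members are about the same in the C6-C8 distance and the share of its change in bond order that C6-C8 has made, all at the transition state.

Next, the end of the path: how do the two ring products sit relative to their open chains? Here, the reaction energy in electronic energy between the separate, relaxed molecules of the two sides at ωB97M-V/def2-TZVP//B3LYP-D3(BJ)/def2-SVP in the gas phase for the 4-fluorophenyl member, -52.7 kcal/mol, is lower than that for the difluoromethyl member, -50.5 kcal/mol.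

One more look at the barriers, this time from the method that made the geometries. Side by side, the barrier in electronic energy above the reactant at its lowest located minimum at B3LYP-D3(BJ)/def2-SVP in the gas phase for the 4-fluorophenyl member, 15.8 kcal/mol, is lower than that for the difluoromethyl member, 18.2 kcal/mol.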